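Let's start with the structures as drawn, and here is the whole step: `CC[CH2:6][C:5]1([S@@:4](C)=[O:2])CCCC1>>CC[CH:6]=[C:5]1CCCC1.C[S:4][OH:2]`. Look at C5 first. It carries the sulfur S4, and S4 in turn carries a methyl group and O2. The ring in the reactant has five carbons, and C5 is one of them. What sits next door? C6, bonded to C5, carries H6 and an ethyl group.

Now, which bonds must change? You can read that off both sides of the arrow. H6-O2 forms, H6-C6 breaks and C5-S4 breaks. C6-C5 rises to a double bond, S4-O2 drops to a single bond, and the ring stays intact on the product side. The sulfur leaves with its methyl group and O2, which now holds the former H6.

The step drawn here, read from left to right, is a sulfoxide syn elimination.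

The saddle point and the minima on both sides were optimised at B3LYP-D3(BJ)/def2-SVP. Every other level you meet here is a single point on those geometries. That leaves you with three open questions. How far does the barrier differ from level to level? How high is it at each one? And what does the reaction energy come to?

To begin with the energies, here the level is B3LYP-D3(BJ)/def2-SVP in the gas phase, energies are told in electronic energy and a barrier is measured from the reactant at its lowest located minimum, save where something else is named.

Take the shifts first. What does B3LYP/def2-SVP do to the number? At B3LYP-D3(BJ)/def2-SVP, in electronic energy, the D3(BJ) dispersion term moves the barrier, counted from the reactant at its lowest located minimum, by 0.9 kcal/mol: the two values count as about the same. And what about M06-2X/6-311+G(d,p)? From B3LYP-D3(BJ)/def2-SVP to M06-2X/6-311+G(d,p)//B3LYP-D3(BJ)/def2-SVP the barrier, counted from the reactant at its lowest located minimum, rises by 7.5 kcal/mol; both barriers are in electronic energy in the gas phase.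

Now for the barriers themselves, in the same order. The geometry's own level gives a 22.1 kcal/mol barrier at B3LYP-D3(BJ)/def2-SVP in the gas phase, in electronic energy, above the reactant at its lowest located minimum. A single point on those structures yields a 21.2 kcal/mol barrier at B3LYP/def2-SVP//B3LYP-D3(BJ)/def2-SVP in the gas phase, in electronic energy, above the reactant at its lowest located minimum. The remaining single point comes out at a 29.6 kcal/mol barrier at M06-2X/6-311+G(d,p)//B3LYP-D3(BJ)/def2-SVP in the gas phase, in electronic energy, above the reactant at its lowest located minimum.

What about the two sides of the arrow, then? Here you compare the reactant with the two products, each taken as a molecule of its own. The calculation arrives at an 11.3 kcal/mol reaction energy at B3LYP-D3(BJ)/def2-SVP in the gas phase, in electronic energy, between the separate, relaxed molecules of the two sides. The first single point yields a 0.9 kcal/mol reaction energy at B3LYP/def2-SVP//B3LYP-D3(BJ)/def2-SVP in the gas phase, in electronic energy, between the separate, relaxed molecules of the two sides. The second comes out at a 9.1 kcal/mol reaction energy at M06-2X/6-311+G(d,p)//B3LYP-D3(BJ)/def2-SVP in the gas phase, in electronic energy, between the separate, relaxed molecules of the two sides. Outside that comparison, ωB97M-V/def2-TZVP, which benchmarks usually find more accurate, gives this step a barrier of 34.9 kcal/mol and a reaction energy of +17.1 kcal/mol on the same geometries.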